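`CC[C:7](C(=O)OC)=[N+:6]=[N-:1].Br[C:5]#[CH:2]`

If we change the group on C5 from methyl to bromo, what happens at the transition state to the two new bonds, C7-C5 and N1-C2?

Let us put the bromo reaction on the board: `CC[C:7](C(=O)OC)=[N+:6]=[N-:1].Br[C:5]#[CH:2]>>CC[C@@:7]1(C(=O)OC)[N:6]=[N:1][CH:2]=[C:5]1Br`. On the left stands `CC[C:7](C(=O)OC)=[N+:6]=[N-:1]`, with the chain of C7, N6 and N1, and beside it `Br[C:5]#[CH:2]`, with its triple bond C5-C2. Two bonds form: C7-C5 joins one end of the chain to one end of the triple bond, and N1-C2 joins the other two ends. A ring of five atoms closes, running C7, N6, N1, C2, C5. In the methyl member, `[CH:2]#[C:5]C` takes the place of that second molecule, and the first molecule stays as drawn. So the change sits directly on C5, an atom that gains a bond, and C2, the atom that gains the other new bond, is its direct neighbour.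

Two questions stand open on the board. How high is the barrier in each member? And what does each new bond look like at each transition state?

We begin with the energy convention: the level is ωB97M-V/def2-TZVP//B3LYP-D3(BJ)/def2-SVP in the gas phase, the energies are given in electronic energy and a barrier is counted from the separated molecules, unless something else is named. What does the calculation make of the swap on C5? Going from the methyl member to the bromo member lowers the barrier in electronic energy above the separated molecules at ωB97M-V/def2-TZVP//B3LYP-D3(BJ)/def2-SVP in the gas phase by 2.6 kcal/mol, from 19.0 kcal/mol to 16.4 kcal/mol.

Turning to the transition states, we need a second convention: by bond order is meant the Wiberg bond order in the IAO basis, at B3LYP-D3(BJ)/def2-SVP. We start at the atom that carries the change, with C7-C5 on C5, and keep N1-C2 beside it as we read the optimised structures. The bromo member has lengths of 2.29 Å for C7-C5 and 2.26 Å for N1-C2 at the transition state of the bromo member, and the methyl member has lengths of 2.30 Å for C7-C5 and 2.17 Å for N1-C2 at the transition state of the methyl member. Side by side, the two members are about the same in the C7-C5 distance, the share of its change in bond order that C7-C5 has made and the share of its change in bond order that N1-C2 has made, all at the transition state.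

Next we look at N1-C2, on the neighbour of C5. N1-C2 at the transition state of the bromo member, 2.26 Å, is longer than that bond at the transition state of the methyl member, 2.17 Å.

Within the methyl member, which new bond has come further? N1-C2 and C7-C5 are about equally far along at the transition state of the methyl member. And where on the path do these structures stand? The transition state is early in both members.

Where does the step end? Each product has the new ring closed, and the two products differ in the one group on C5. The reaction energy in electronic energy between the separate, relaxed molecules of the two sides at ωB97M-V/def2-TZVP//B3LYP-D3(BJ)/def2-SVP in the gas phase for the methyl member, -48.5 kcal/mol, is higher than that for the bromo member, -54.1 kcal/mol.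

A second pair of barriers goes on the board. The barrier in electronic energy above the separated molecules at B3LYP-D3(BJ)/def2-SVP in the gas phase for the bromo member, 12.3 kcal/mol, is lower than that for the methyl member, 14.8 kcal/mol.

Does the barrier go with the N1-C2 distance at the transition state in this pair?

In this pair the lower barrier in electronic energy above the separated molecules at ωB97M-V/def2-TZVP//B3LYP-D3(BJ)/def2-SVP in the gas phase goes with the longer N1-C2 distance at the transition state.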